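Start with what is drawn. The reactant `CO[Si](OC)(OC)[C:8](/[CH:2]=[CH:6]\[CH:3]=[CH2:7])=[O:1]` is a chain in which a carbonyl group, C8 and O1, is joined through C2 and C6 to a second pair of alkene carbons, C3 and C7. C8 carries a trimethoxysilyl group, so the silicon sits directly on the carbonyl carbon. C7 is a plain methylene end with nothing but hydrogen on it. The double bond in the middle of the chain is drawn cis.

The product `CO[Si](OC)(OC)[C:8]1=[CH:2][CH:6]=[CH:3][CH2:7][O:1]1` is a six-membered ring holding one oxygen, with the silyl group still on C8. Going from one drawing to the other, C7-O1 forms, and that is the only new bond. The rest is a shuffle of the double bonds along the chain. C8-O1 drops to a single bond, C6-C2 drops to a single bond, and C7-C3 drops to a single bond. In exchange, C2-C8 rises to a double bond and C3-C6 rises to a double bond. Nothing leaves the molecule and nothing comes in.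

For anyone planning to make or keep such a dienone, the useful questions are simple. How high is the barrier to this ring closure? And by how much does the answer differ when the energy is taken at another level on the same optimised structures? Before any number, the convention: the level is B3LYP-D3(BJ)/def2-SVP in the gas phase and the energies are given in electronic energy, unless something else is named; a barrier is counted from the reactant at its lowest located minimum.

The shifts come before the barriers. The geometry's own level contains a dispersion correction, and at B3LYP-D3(BJ)/def2-SVP, in electronic energy, the D3(BJ) dispersion term lowers the barrier, counted from the reactant at its lowest located minimum, by 2.2 kcal/mol. What does a different level do? Taking the next one by name, in electronic energy in the gas phase, the change from B3LYP-D3(BJ)/def2-SVP to M06-2X/6-31G(d)//B3LYP-D3(BJ)/def2-SVP raises the barrier, counted from the reactant at its lowest located minimum, by 1.5 kcal/mol. For the range-separated level with the same basis set, in electronic energy in the gas phase, the change from B3LYP-D3(BJ)/def2-SVP to ωB97X-D/def2-SVP//B3LYP-D3(BJ)/def2-SVP raises the barrier, counted from the reactant at its lowest located minimum, by 1.6 kcal/mol.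

Now the barriers themselves: the barrier in electronic energy above the reactant at its lowest located minimum in the gas phase, always with the saddle point and the minima on both sides as optimised at B3LYP-D3(BJ)/def2-SVP, comes to 15.7 kcal/mol at B3LYP-D3(BJ)/def2-SVP, 17.9 kcal/mol at B3LYP/def2-SVP, 17.1 kcal/mol at M06-2X/6-31G(d), 16.7 kcal/mol at ωB97M-V/def2-TZVP and 17.2 kcal/mol at ωB97X-D/def2-SVP.

What remains is whether the ring, once closed, lies below the open chain in energy. On the optimised minima, the geometry's own level yields a -5.3 kcal/mol reaction energy in electronic energy between the separate, relaxed molecules of the two sides at B3LYP-D3(BJ)/def2-SVP in the gas phase. With the dispersion term left out, the result is a -3.9 kcal/mol reaction energy in electronic energy between the separate, relaxed molecules of the two sides at B3LYP/def2-SVP//B3LYP-D3(BJ)/def2-SVP in the gas phase. The next level returns a -10.2 kcal/mol reaction energy in electronic energy between the separate, relaxed molecules of the two sides at M06-2X/6-31G(d)//B3LYP-D3(BJ)/def2-SVP in the gas phase. Then comes a -8.7 kcal/mol reaction energy in electronic energy between the separate, relaxed molecules of the two sides at ωB97M-V/def2-TZVP//B3LYP-D3(BJ)/def2-SVP in the gas phase. The remaining single point puts the closure at a -9.0 kcal/mol reaction energy in electronic energy between the separate, relaxed molecules of the two sides at ωB97X-D/def2-SVP//B3LYP-D3(BJ)/def2-SVP in the gas phase.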